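Start with what is drawn. `[CH2:6]=[CH:1][C@H:9](C(C)C)[N+:8](C)(C)[O-:3]` has a nitrogen, N8, with a formal positive charge; it carries two methyl groups, a negatively charged oxygen, O3, and the carbon C9. C9 in turn carries one hydrogen, a vinyl group made up of C1 and C6, and an isopropyl group. `[CH2:6]=[CH:1][C@H:9](c1ncco1)[N+:8](C)(C)[O-:3]` is the same molecule with an oxazol-2-yl ring on C9 in place of the isopropyl group. That ring has five atoms, and it is joined through the carbon that lies between its nitrogen and its oxygen.

The reaction, drawn for the isopropyl member, is `CC(C)[C@@H:9]([CH:1]=[CH2:6])[N+:8](C)(C)[O-:3]>>CC(C)/[CH:9]=[CH:1]\[CH2:6][O:3][N:8](C)C`. Reading the two sides, O3 stays on N8 and picks up a bond to the vinyl end: C6-O3 forms and C9-N8 breaks, while C1-C9 rises to a double bond and C6-C1 drops to a single bond. The same bonds change in the oxazol-2-yl member. The one change in the structure sits right on a reacting atom: C9 is the carbon that loses its bond to nitrogen.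

The forecaster reasoned that the ring's pi system would conjugate with the emerging C9-C1 double bond at the transition state. In the forecaster's view, loosening C9-N8 would then cost less than with a saturated group. The isopropyl group was thought to offer only weak stabilization at C9. The forecaster expected the oxazol-2-yl member to have the lower barrier and put a figure on the gap.

What follows is electronic energy at ωB97M-V/def2-TZVP on geometries from B3LYP-D3(BJ)/def2-SVP in the gas phase, with each barrier counted from the reactant at its lowest located minimum, wherever nothing else is named. The blind forecast that the oxazol-2-yl member would have the lower barrier holds: the barrier in electronic energy above the reactant at its lowest located minimum at ωB97M-V/def2-TZVP//B3LYP-D3(BJ)/def2-SVP in the gas phase for the isopropyl member, 25.3 kcal/mol, is higher than that for the oxazol-2-yl member, 14.3 kcal/mol. On the size of the gap, the blind forecast of 3.0 kcal/mol for the gap by which the oxazol-2-yl member would lie below the other, both barriers taken in electronic energy above the reactant at its lowest located minimum at ωB97M-V/def2-TZVP//B3LYP-D3(BJ)/def2-SVP in the gas phase, came out 8.0 kcal/mol too small. With the oxazol-2-yl ring in place of the isopropyl group on C9, the barrier in electronic energy above the reactant at its lowest located minimum at ωB97M-V/def2-TZVP//B3LYP-D3(BJ)/def2-SVP in the gas phase of the oxazol-2-yl member lies 11.0 kcal/mol below that of the isopropyl member.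

Now the transition states, one bond at a time. The changed group stands on C9. The bond to ask about next is C9-N8. Bond orders are Wiberg bond orders in the IAO basis, at B3LYP-D3(BJ)/def2-SVP. Taking the distances at that carbon, C9-N8 at the transition state of the isopropyl member, 2.19 Å, is longer than that bond at the transition state of the oxazol-2-yl member, 1.95 Å. Counted in bond order, the share of its change in bond order that C9-N8 has made at the transition state of the oxazol-2-yl member, 40%, is smaller than that at the transition state of the isopropyl member, 58%.

At the other end of the system stands the bond that forms at the vinyl terminus. Here the distances give this comparison: C6-O3 at the transition state of the oxazol-2-yl member, 2.71 Å, is longer than that bond at the transition state of the isopropyl member, 2.35 Å. Its bond order tells the same kind of thing for that end, and the share of its change in bond order that C6-O3 has made at the transition state of the oxazol-2-yl member, 8%, is smaller than that at the transition state of the isopropyl member, 22%.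

Each member also has its own ordering of the two bonds. At the transition state of the isopropyl member, C9-N8 is further along than C6-O3. At the transition state of the oxazol-2-yl member, C6-O3 is less advanced than C9-N8. As for the place on the path, the transition state is early in both members.

The step ends at the rearranged product, where the reaction energy in electronic energy between the reactant and the product, each at its lowest located minimum at ωB97M-V/def2-TZVP//B3LYP-D3(BJ)/def2-SVP in the gas phase for the oxazol-2-yl member, -16.5 kcal/mol, is lower than that for the isopropyl member, -14.2 kcal/mol.

Does the C9-N8 distance at the transition state go along with the barrier in this pair?

In this pair the lower barrier in electronic energy above the reactant at its lowest located minimum at ωB97M-V/def2-TZVP//B3LYP-D3(BJ)/def2-SVP in the gas phase goes with the shorter C9-N8 distance at the transition state.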